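I start with the drawing, as I do for any reaction on my desk. On the left are two small molecules, and the reacting atoms are easy to find. In `[BH3-:4][NH2+:5]C1CC1` the nitrogen N5 carries a cyclopropyl group, the hydrogen H5 and the boron B4. N5 bears a formal plus charge and B4 a formal minus charge. B4 holds three hydrogens, and the one named H4 is the one to keep an eye on. In `C[C:6](=[O:9])c1ccoc1` the carbonyl carbon C6 carries a methyl group and a furan ring, and O9 is the carbonyl oxygen. Written out with labels, the change is `C1CC1[NH2+:5][BH3-:4].C[C:6](c1ccoc1)=[O:9]>>C1CC1[NH:5][BH2:4].C[C@@H:6](c1ccoc1)[OH:9]`.

As drawn, from left to right, this step is a transfer of two hydrogens from an amine borane to a carbonyl group.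

Reading the labels across the arrow, H5 moves from N5 to O9, and H4 moves from B4 to C6. H5-N5 breaks and H5-O9 forms; B4-H4 breaks and H4-C6 forms. C6-O9 drops to a single bond, which leaves the alcohol `C[C@H:6]([OH:9])c1ccoc1`, with C6 bearing the former H4, the oxygen, the methyl group and the furan ring. On the other side stands `[BH2:4][NH:5]C1CC1`, where N5 keeps one hydrogen and B4 keeps two, both without formal charge. The cyclopropyl group and the furan ring are untouched in the drawing.

Now for the calculation, and two conventions for reading it. What follows is electronic energy at B3LYP-D3(BJ)/def2-SVP in the gas phase, with each barrier counted from the complex of the two partners, wherever nothing else is named. By bond order is meant the Wiberg bond order in the IAO basis. The path runs in one stage.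

Where on that path does the transition state lie? The transition state comes at 39% of the stretch of the path in which the bonds change. Turning to H5 and H4, once 39% of the stretch of the path in which the bonds change lies behind, the electronic energy at B3LYP-D3(BJ)/def2-SVP in the gas phase has come to 14.8 kcal/mol above the complex of the two partners; H5-O9 measures 1.33 Å (bond order 0.33), H4-C6 measures 1.38 Å (0.43), H5-N5 measures 1.17 Å (0.56), B4-H4 measures 1.37 Å (0.50).

How high is the climb? The climb comes out as a barrier of 14.8 kcal/mol in electronic energy above the complex of the two partners at B3LYP-D3(BJ)/def2-SVP in the gas phase. Alongside it stands a barrier of 18.4 kcal/mol in electronic energy above the complex of the two partners at ωB97M-V/def2-TZVP//B3LYP-D3(BJ)/def2-SVP in the gas phase.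

How far have the four forming and breaking bonds come by the transition state? At the transition state the four forming and breaking bonds stand, on average, at 41% of their change in bond order; under 40% counts as early and over 60% as late, so it is central; the per cent of the stretch measures something else, the place on the way.

Do H5-O9 and H5-N5 change together or one after the other? Along the path H5-O9 and H5-N5 change together. And how do those two stand at the transition state? H5-O9 and H5-N5 are about equally far along at the transition state. What of the two bonds at H4, B4-H4 and H4-C6? At the transition state, B4-H4 and H4-C6 are about equally far along. Of the two bonds that break, B4-H4 and H5-N5, which has moved further by the transition state? B4-H4 is further along than H5-N5 at the transition state.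

O9 and C6 are the atoms taking up H5 and H4. Next, at those two atoms, once 73% of the stretch of the path in which the bonds change lies behind, the electronic energy at B3LYP-D3(BJ)/def2-SVP in the gas phase has come to 0.5 kcal/mol below the complex of the two partners; H5-O9 measures 0.98 Å (bond order 0.77), H4-C6 measures 1.12 Å (0.80), H5-N5 measures 1.79 Å (0.10), B4-H4 measures 1.70 Å (0.13). The point at 73% of that stretch is not the path's end: its energy stands 10.1 kcal/mol above the minimum at the product end of the path. The calculation gives a reaction energy that comes to -10.6 kcal/mol in electronic energy between the minima at the two ends of the path at B3LYP-D3(BJ)/def2-SVP in the gas phase.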